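Groups at the reacting atoms, straight from `C[C:1](=[CH2:8])[C:9](C(=O)C(F)(F)F)=[N+:2]=[N-:4]>>C[C:1]1=[C:9](C(=O)C(F)(F)F)[N:2]=[N:4][CH2:8]1`: C9 carries a trifluoroacetyl group and the diazo unit, C1 next to it carries a methyl group, and C8 is a methylene end, doubly bonded to C1. As drawn, from left to right, this step is a 1,5-electrocyclisation of a vinyldiazo compound to a 3H-pyrazole. The left-hand molecule is an open chain with formal charges on its diazo unit: plus on N2, minus on the terminal nitrogen N4. The right-hand molecule is a five-membered ring of three carbons and two adjacent nitrogens, with no formal charge. Ring order on the right: C1, C9, N2, N4, C8, then back to C1. The new bond is C8-N4, which closes the ring between the methylene end and the terminal nitrogen. C8-C1 drops to a single bond and C1-C9 rises to a double bond. The link from the diazo carbon to its nitrogen is drawn double on the left and single on the right. No bond is gone outright and no atom leaves. C8, with its two hydrogens, is the one ring atom without a double bond. The two levels differ in how the energy is computed, not in the structures: the geometries are those of B3LYP-D3(BJ)/def2-SVP; electronic energies in the gas phase are used throughout; a reaction energy is the difference between the reactant and the product, each at its lowest located minimum. This step's reaction energy is -4.9 kcal/mol at M06-2X/def2-TZVP and -9.4 kcal/mol at ωB97M-V/def2-TZVP: a shift of -4.5 kcal/mol. In this class, with 97 steps counted, the shift has its median at -3.8 kcal/mol; -4.5 kcal/mol to -3.5 kcal/mol holds eight of ten; among those counted, this step lies at the lower end of that span. For a further step of this class, its reaction energy at M06-2X/def2-TZVP less 3.8 kcal/mol stands for the one at ωB97M-V/def2-TZVP, with a margin of 0.7 kcal/mol, that span's farthest reach from its median; what the margin covers is the shift's spread among the counted steps, not the error of either level. This step by the rule: -4.9 kcal/mol less 3.8 kcal/mol comes to -8.7 kcal/mol; the value computed at ωB97M-V/def2-TZVP is -9.4 kcal/mol, a gap of 0.7 kcal/mol, inside the margin.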